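Student: Which bonds change in `C[S@@:6]([CH2:1][CH3:3])=[N:5]S(=O)(=O)c1ccco1>>[CH2:3]=[CH2:1].C[S:6][NH:5]S(=O)(=O)c1ccco1`, and what does the reaction energy of this step come to?

Tutor: One bond has to be made, H3-N5, and two have to be broken, H3-C3 and C1-S6. As drawn, from left to right, this step is a syn elimination of a sulfilimine over five centres, the nitrogen taking the beta hydrogen, giving an alkene and a sulfenamide. The left side is one molecule, the sulfilimine. Its sulfur, S6, bears a methyl group and an ethyl group, the ethyl group being attached through C1, and it is drawn double-bonded to N5. N5 carries a sulfonyl group, and that group is attached to a furan ring at the ring carbon next to the ring oxygen. C3 is the methyl end of the ethyl group, and H3 is one of its three hydrogens. The five centres are S6, C1, C3, H3 and N5. The right side has two molecules. One is ethene, built from C1 and C3, and C3-C1 rises to a double bond. The other is the sulfenamide, in which N5 bears the former H3 and the sulfur-nitrogen link is drawn single. Counting the drawn bonds, S6 has four on the left, the link to nitrogen counting as two, and two on the right. S6 is drawn as a stereocentre on the left and carries no stereo mark on the right. No formal charge is drawn on either side.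

The class is one in which one molecule becomes two; a single level serves throughout, B3LYP-D3(BJ)/def2-SVP in the gas phase, for geometries and harmonic frequencies too; the two reaction energies told here are taken between the separate, relaxed molecules of the two sides, as the product side's energy less the reactant side's. The correction of this step is -3.0 kcal/mol: its reaction energy is 0.7 kcal/mol in electronic energy and -2.3 kcal/mol with zero-point energy. Every vibration keeps some energy even at absolute zero, its zero-point energy; where one molecule splits, some of its vibrations turn into translation and rotation of the two parts, which takes from the product side's zero-point energy. Class aside, over 8,144 computed steps in which one molecule becomes two, none larger than 24 non-hydrogen atoms, around a median of -3.8 kcal/mol, four in five of the corrections lie from -5.0 kcal/mol to -2.4 kcal/mol; so a step of no known class is estimated by its electronic reaction energy less 3.8 kcal/mol, with 1.4 kcal/mol as the margin. For the 39 steps counted in this class alone the correction has a median of -2.9 kcal/mol and spans -3.1 kcal/mol to -2.3 kcal/mol in four cases of five; the step told here stands inside that range. The reaction energy with zero-point energy of a further step of this class is estimated by its electronic reaction energy less 2.9 kcal/mol, the margin being 0.6 kcal/mol, as far as that range reaches from the median; what the margin covers is the correction's spread, not the error of a reaction energy. For this step the coarser estimate is -3.1 kcal/mol, the computed value -2.3 kcal/mol: 0.8 kcal/mol away, inside the coarser rule's margin of 1.4 kcal/mol. By the class's median, 0.7 kcal/mol less 2.9 kcal/mol, the estimate for this step is -2.2 kcal/mol: a gap of 0.1 kcal/mol to the computed -2.3 kcal/mol, inside the class's margin of 0.6 kcal/mol; the nearer estimate is the class's. On the same geometries the more reliable ωB97M-V/def2-TZVP gives this step an electronic reaction energy of +5.7 kcal/mol. With zero-point energy that makes +2.7 kcal/mol, which is uphill, not downhill.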